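In `O=[C:3]([CH:5]=[N+:4]=[N-:9])[CH2:8]c1ccoc1>>[N:9]#[N:4].O=[C:3]=[CH:5][CH2:8]c1ccoc1`, the carbonyl carbon C3 has two neighbours besides its oxygen: C5, a carbon with one hydrogen that carries the diazo group, and C8, a methylene carbon that links C3 to a furan ring. The step drawn here, read from left to right, is a Wolff rearrangement. The starting material is a diazo ketone: C5 is double-bonded to N4, and the drawing puts a formal positive charge on N4 and a formal negative charge on N9. The methylene carbon C8 has two hydrogens and is bonded to a ring carbon of the furan, a five-membered ring with one oxygen. The C5-N4 bond breaks, and N4 and N9 leave as `[N:9]#[N:4]`, a nitrogen molecule in which N4-N9 is a triple bond and neither atom is charged. The C8-C3 bond breaks, and the new bond C8-C5 forms. C3-C5 rises to a double bond. The organic product `O=[C:3]=[CH:5][CH2:8]c1ccoc1` is a ketene: C3 now bears only the oxygen and C5, each through a double bond, and C5 bears one hydrogen and the methylene carbon C8. Barriers from the reactant at its lowest located minimum, in electronic energy, in the gas phase, on geometries optimised at B3LYP-D3(BJ)/def2-SVP. From B3LYP/def2-SVP to B3LYP-D3(BJ)/def2-SVP this step's barrier goes from 43.7 kcal/mol to 43.9 kcal/mol: by +0.2 kcal/mol. The class's own record, 107 steps computed alike: a median move of 0.0 kcal/mol, eight of ten from -0.8 kcal/mol to +0.7 kcal/mol: this step lies inside that span. In the median the class hardly moves, by 0.0 kcal/mol: what matters is the allowance; the barrier at B3LYP-D3(BJ)/def2-SVP of a next step computed alike is estimated by its barrier at B3LYP/def2-SVP with the class's median added, give or take 0.8 kcal/mol: the sum lay that near in eight of ten or more of the steps counted. If nothing is added, this step's barrier at B3LYP/def2-SVP is 0.2 kcal/mol off the one at B3LYP-D3(BJ)/def2-SVP; the class's median added gives a sum of 43.7 kcal/mol, 0.2 kcal/mol away: within the allowance. The 107 steps counted do not include this step. This step's barrier is better taken from ωB97M-V/def2-TZVP, which on the same geometries gives 36.0 kcal/mol.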